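What could the forecaster see, and what was out of reach? In view were the drawn structures, the list of bonds that change, and the method to be used. Out of reach was every number of the calculation. The reactant is `C[N-:7][N:1]([C:2](N)=O)[CH:8]=[NH2+]` and the product is `C/[N:7]=[N:1]/[CH:8](N)[C:2](N)=O`. As drawn, N1 carries three neighbours: the negatively charged N7, the carbamoyl carbon C2, and C8, which is double-bonded to a positively charged nitrogen. In the product C2 sits on C8. So C2-N1 breaks, C8-C2 forms, N1-N7 rises to a double bond, and the double bond from C8 to the positively charged nitrogen drops to a single bond. The atoms N1, C2 and C8 make up a ring of three atoms at the transition state.

The forecaster reasoned that the lone pair on N7 would push toward N1 and ease the stretching of the bond to the carbamoyl carbon. It reasoned that the cationic carbon should accept the migrating group with scant reorganisation. The forecaster thought that the carbonyl group could take up electron density while the migrating carbon bridges its two partners. The forecaster argued that a charge-separated reactant in the gas phase should lie well above its neutral product, so the transition state was expected to look like the reactant. From this it expected a breaking bond stretched only somewhat, a new contact still long, and a low barrier.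

What has to be known before anything else? The geometry at the saddle point, taken one bond at a time. For the new bond the calculation gives C8-C2 measuring 2.05 Å at the transition state, against C8-C2 measuring 1.55 Å at the product end of the path. On this distance, the blind forecast of 2.05 Å for C8-C2 at the transition state came out exactly right, which counts as a hit. For the bond that is given up the calculation gives C2-N1 measuring 1.77 Å, against C2-N1 measuring 1.47 Å at the reactant end of the path. On this distance, the blind forecast of 1.85 Å for C2-N1 at the transition state came out 0.08 Å too long, which counts as a hit.

Lengths alone do not tell how much bonding has moved. How far have the two bonds come in bond order? A word on definitions is needed here: the bond orders are of Wiberg's kind, in the IAO basis and the charges are IAO charges, at B3LYP-D3(BJ)/def2-SVP. The calculation finds a C8-C2 bond order of 0.28 at the transition state and a C2-N1 bond order of 0.47. Put as progress, C8-C2 has made 30% of its change in bond order, and C2-N1 has made 48% of its change in bond order. According to the calculation, on average the two forming and breaking bonds stand at 39% of their change in bond order. On the place of the saddle point along the path, the blind forecast that the transition state would be early holds: this is an early transition state.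

What of the two bonds that stay in place? The calculation gives an N1-N7 bond order of 1.41 at the transition state and a C8-N1 bond order of 1.18. Is there any intermediate stop on the way? In the calculation the path has a single stage.

Now the energies, and with them the question of what they are counted from. The convention is this: barriers are counted from the minimum at the reactant end of the path; unless something else is named they are given in electronic energy, in the gas phase, at ωB97M-V/def2-TZVP//B3LYP-D3(BJ)/def2-SVP. Where does the path end? The calculation gives a reaction energy in electronic energy between the minima at the two ends of the path at ωB97M-V/def2-TZVP//B3LYP-D3(BJ)/def2-SVP in the gas phase that comes to -27.7 kcal/mol. How high is the climb, and does the answer depend on the functional? The calculation gives a 22.3 kcal/mol barrier in electronic energy above the minimum at the reactant end of the path at B3LYP-D3(BJ)/def2-SVP in the gas phase. A second functional on the same structures gives a 21.9 kcal/mol barrier in electronic energy above the minimum at the reactant end of the path at M06-2X/def2-TZVP//B3LYP-D3(BJ)/def2-SVP in the gas phase. The third gives a 21.4 kcal/mol barrier in electronic energy above the minimum at the reactant end of the path at ωB97M-V/def2-TZVP//B3LYP-D3(BJ)/def2-SVP in the gas phase. On the height of the barrier, the blind forecast of 14.0 kcal/mol for the barrier in electronic energy above the minimum at the reactant end of the path at ωB97M-V/def2-TZVP//B3LYP-D3(BJ)/def2-SVP in the gas phase came out 7.4 kcal/mol too low.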